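Problem: for `C[CH:6](C)[NH:8][CH:4]=[O:1]>>[H]/[N:8]=[CH:4]/[O:1][CH:6](C)C`, how high is the barrier above the reactant, and what is the reaction energy? The convention for the answer comes next.

Bond orders (Wiberg, IAO basis) and IAO charges are ours, at B3LYP-D3(BJ)/def2-SVP on the geometries of the data set of Grambow, Pattanaik and Green, as is any energy named at that level. The saddle point and the energies at B97-D3/def2-mSVP are that set's own: electronic energies in the gas phase, each side as the set optimised it. The set checked that the motion of the imaginary mode fits the bonds that change, and it reports no path followed down from the saddle point.

Solution. Read the structures. In the reactant, the isopropyl carbon C6 sits on the amide nitrogen N8, which bears a hydrogen and is bonded to the formyl carbon C4; C4 is double-bonded to O1. In the product, C6 sits on O1, and N8 is drawn with a double bond to C4 and keeps its hydrogen. So C6-O1 forms and C6-N8 breaks, while N8-C4 rises to a double bond and C4-O1 drops to a single bond. The reacting atoms C6, N8, C4 and O1 make a ring of four atoms at the transition state.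

Where does C6 stand between its two partners at the saddle point? The optimised structure has C6-O1 at 2.29 Å and C6-N8 at 2.27 Å at the transition state. For reference, there is a C6-N8 distance of 1.47 Å in the reactant, and a C6-O1 distance of 1.47 Å in the product.

How far has each bond come? By bond order, C6-O1 has made 34% of its change in bond order at the transition state, and C6-N8 has made 66% of its change in bond order. On the two compared: at the transition state, C6-O1 is less advanced than C6-N8. What kind of transition state is this? The two forming and breaking bonds have made 50% of their change in bond order on average at the transition state, and this is a central transition state.

What about the backbone of N8, C4 and O1? The calculation finds N8-C4 with a bond order of 1.58 at the transition state and C4-O1 with a bond order of 1.43.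

How high is the climb? It comes out as a 60.5 kcal/mol barrier above the reactant. Where does the product lie? The computed result is a reaction energy of 17.8 kcal/mol. For the way back there is a reverse barrier of 42.7 kcal/mol above the product.

In short: a barrier of 60.5 kcal/mol above the reactant at B97-D3/def2-mSVP; a reaction energy of 17.8 kcal/mol at B97-D3/def2-mSVP.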